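Study note on one step, so I can reconstruct it later: `COC/[C:2](=[CH:1]\CCC[CH:8]=[CH2:6])[CH:7]=[CH2:4]>>COC[C:2]1=[CH:7][CH2:4][CH2:6][C@H:8]2CCC[C@@H:1]21`.

The forecaster pictured the diene running C1, C2, C7, C4 adding across the terminal alkene made of C8 and C6. As drawn, from left to right, this step is an intramolecular Diels-Alder reaction. Reading the drawing: three methylene units link C1 to C8, and a methoxymethyl group sits on C2. Two bonds form, C1-C8 and C4-C6. C1-C2, C7-C4 and C8-C6 each drop to a single bond, and C2-C7 rises to a double bond. The drawn product has a six-membered ring fused to a five-membered ring.

Now the forecast, item by item, starting with the height of the barrier. The forecaster argued that the alkene carried no activating group. It thought the methoxymethyl group on C2 would release electrons only weakly through the saturated carbon. It concluded that neither partner would be strongly polarized. The short tether should help entropically, and closing the five-membered ring in the same step should cost something. The forecaster inferred a barrier slightly above that of an activated analogue.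

The lengths came next in its reasoning. The forecaster reasoned that the tether would constrain the C1-C8 contact and force it closer at the transition state. It expected the distal pair C4-C6 to lag behind. It also thought the methoxymethyl group would donate a little density toward C1, and that this would favour earlier formation of C1-C8.

Then the position on the path. The forecaster judged that the transition state would sit about midway, since the forming bonds should still be far from their final values and the pi system only partly reorganized.

Now the calculation, in the same sequence. Here the level is ωB97M-V/def2-TZVP//B3LYP-D3(BJ)/def2-SVP in the gas phase, energies are told in electronic energy with zero-point energy and a barrier is measured from the reactant at its lowest located minimum, save where something else is named. The climb from the open chain comes out as a 27.5 kcal/mol barrier at ωB97M-V/def2-TZVP//B3LYP-D3(BJ)/def2-SVP in the gas phase, in electronic energy with zero-point energy, above the reactant at its lowest located minimum. The blind forecast of 25.0 kcal/mol for the barrier in electronic energy with zero-point energy above the reactant at its lowest located minimum at ωB97M-V/def2-TZVP//B3LYP-D3(BJ)/def2-SVP in the gas phase lies 2.5 kcal/mol under the calculated value. The path ends in the fused product, with a reaction energy of -34.4 kcal/mol at ωB97M-V/def2-TZVP//B3LYP-D3(BJ)/def2-SVP in the gas phase, in electronic energy with zero-point energy, between the reactant and the product, each at its lowest located minimum.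

Back to the saddle point, which has a single imaginary frequency of 493i cm-1. The ring fusion there is trans. Take the bond at the tether end of the diene, where the optimised structure has a C1-C8 distance of 2.22 Å at the transition state. The forecast of 2.15 Å for C1-C8 is 0.07 Å shorter than the calculated value and counts as a hit. This bond has a C1-C8 distance of 1.53 Å at the product end of the path. At the other end of the diene the saddle point has a C4-C6 distance of 2.27 Å at the transition state. The forecast of 2.35 Å for C4-C6 is 0.08 Å longer than the calculated value and counts as a hit. That bond has a C4-C6 distance of 1.54 Å at the product end of the path. Side by side at the saddle point, C4-C6 at the transition state, 2.27 Å, is longer than C1-C8, 2.22 Å. As for the motion across the saddle, C1-C8 makes up 43% of the stretching of the two forming bonds in the imaginary mode, and C4-C6 makes up 57% of the stretching of the two forming bonds in the imaginary mode.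

Bond orders come next, for the new bonds and then for the old framework. Charges are IAO charges and bond orders are Wiberg bond orders in the IAO basis, at B3LYP-D3(BJ)/def2-SVP. The bond order of C1-C8 at the transition state, 0.35, and that of C4-C6, 0.37, are about the same. The old framework at the saddle point has C1-C2 with a bond order of 1.45 at the transition state, C7-C4 with a bond order of 1.53 and C8-C6 with a bond order of 1.53. The link in the middle of the diene has C2-C7 with a bond order of 1.34.

How does the path run overall? The path has a single stage, and along the path C4-C6 and C1-C8 change together.

How far along are the two new bonds at the saddle point? C1-C8 has made 35% of its change in bond order at the transition state, and C4-C6 has made 36% of its change in bond order. C4-C6 and C1-C8 are about equally far along at the transition state. For the pair as one number, the two forming bonds have made 35% of their change in bond order on average at the transition state. The blind forecast that the transition state would be central does not hold: the saddle point is early.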